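`COC(=O)[C:7]1=[CH:9][C@@:1](C)([C:3](=O)OC)[CH:6]=[CH:2]1`

C1 is a quaternary ring carbon that carries a methyl group and an ester group, attached through its carbonyl carbon C3. The ring neighbours of C1 are C9 and C6. C9 is joined by a double bond to C7, which bears the second ester group, and C6 is joined by a double bond to C2, which closes the ring onto C7. The ring of the drawn molecule has five atoms. The reaction as drawn is `COC(=O)[C:7]1=[CH:9][C@@:1](C)([C:3](=O)OC)[CH:6]=[CH:2]1>>COC(=O)[C:7]1=[CH:2][CH:6]=[C:1](C)[C@@H:9]1[C:3](=O)OC`. The step drawn here, read from left to right, is a [1,5]-sigmatropic shift of an acyl group around a cyclopentadiene ring. C3-C9 forms and C3-C1 breaks. In the drawn structures, C1-C6 rises to a double bond, C7-C2 rises to a double bond, C9-C7 drops to a single bond and C2-C6 drops to a single bond.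

From these structures the forecaster reasoned that in a single transition state C3 would lie over the ring between C1 and C9 and be partly bonded to both. The path should then run in one stage with no discrete intermediate. The forecaster reasoned that C3 had to move from C1 toward C9 as the ring pi system reorganised, so the two bonds should change together. The forecaster judged that this bridged geometry would make the transition state central. The forecaster reasoned that the carbonyl group would lower the barrier against a plain alkyl migration, and it guessed a value for that barrier from the structures alone.

What follows is electronic energy at B3LYP-D3(BJ)/def2-SVP in the gas phase wherever nothing else is named, with each barrier counted from the minimum at the reactant end of the path. Bond orders are Wiberg bond orders in the IAO basis. The atoms to look at along the climb are C3, C1 and C9: 51% into the stretch of the path in which the bonds change, the electronic energy at B3LYP-D3(BJ)/def2-SVP in the gas phase stands at 24.3 kcal/mol above the minimum at the reactant end of the path; C3-C9 is 1.95 Å long (bond order 0.31), C3-C1 is 1.82 Å long (0.56). Where does the transition state lie? The transition state comes at 57% of the stretch of the path in which the bonds change. The blind forecast that the transition state would be central holds: judged by how far the bond changes have come at the transition state, 49% on average (under 40% early, over 60% late), the transition state is central; the per cent of the stretch says where it lies on the way, which is another measure. The climb to this saddle point comes out as a 27.9 kcal/mol barrier in electronic energy above the minimum at the reactant end of the path at ωB97M-V/def2-TZVP//B3LYP-D3(BJ)/def2-SVP in the gas phase. Beside it stands a 25.6 kcal/mol barrier in electronic energy above the minimum at the reactant end of the path at B3LYP-D3(BJ)/def2-SVP in the gas phase. The blind forecast of 29.0 kcal/mol for the barrier in electronic energy above the minimum at the reactant end of the path at B3LYP-D3(BJ)/def2-SVP in the gas phase came out 3.4 kcal/mol too high. As for the shape of the path, the blind forecast that the path would run in one stage holds: along the path the bonds change in one stage. Do C3-C9 and C3-C1 change together or one after the other? The forecast that the two bonds would change together along the path is left without a verdict here. Again C3 and its partners C1 and C9 are the atoms to look at: 100% into the stretch of the path in which the bonds change, the electronic energy at B3LYP-D3(BJ)/def2-SVP in the gas phase stands at 4.6 kcal/mol above the minimum at the reactant end of the path; C3-C9 is 1.56 Å long (bond order 0.88), C3-C1 is 2.24 Å long (0.06). At 100% of that stretch the path is not yet at its end: the energy there lies 11.7 kcal/mol above the minimum at the product end of the path. The step as a whole comes to a -7.1 kcal/mol reaction energy in electronic energy between the minima at the two ends of the path at B3LYP-D3(BJ)/def2-SVP in the gas phase.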